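The bonds to be made and broken are those of `N#Cc1cccc([C@H:2]2[CH:5]=[CH:1][S:9]2)c1>>N#Cc1cccc(/[CH:2]=[CH:5]/[CH:1]=[S:9])c1`. The step drawn here, read from left to right, is a four-electron ring opening of a 2H-thiete. The bond that breaks is S9-C2, and the step joins no pair of atoms that was apart in the reactant. On the left stands a four-membered ring in which the sulfur atom S9 is bonded to C1 and C2, C1 and C5 share the ring's double bond, and C2 is the saturated ring carbon. On the right stands an open-chain thioaldehyde, an isomer of the reactant, with S9 as a terminal atom at one end of the chain and the aryl group at the other. Once S9-C2 is lost, C1-C5 drops to a single bond, C5-C2 rises to a double bond and S9-C1 rises to a double bond. C2 carries one hydrogen and a phenyl ring whose cyano group stands meta to C2. In the reactant C2 is a stereocentre, drawn with one definite configuration; the product has no stereocentre. The new double bond C5-C2 is drawn E, with the aryl ring and C1 on opposite sides. A single hydrogen sits at each of C1 and C5. Both reaction energies are differences between the reactant and the product, each at its lowest located minimum, product side less reactant side; everything here is at B3LYP-D3(BJ)/def2-SVP in the gas phase, the geometries and harmonic frequencies too; throughout this class one molecule becomes another; each species counts as an ideal gas at 1 atm, 298.15 K; what is called the entropy term is minus the temperature times the change of entropy: plus where entropy is lost, minus where it is gained. The electronic reaction energy of this step, -13.4 kcal/mol, becomes -13.9 kcal/mol in free energy: the correction amounts to -0.5 kcal/mol. By itself the entropy term is -0.9 kcal/mol: no molecule is gained or lost, so almost none of the free motion becomes vibration, or vibration free motion; beside the entropy term stands +0.4 kcal/mol of zero-point energy and thermal enthalpy. For the 17,607 computed steps of whatever class in which one molecule becomes another, the largest with 26 non-hydrogen atoms, the corrections centre on a median of +0.1 kcal/mol, with four in five between -1.6 kcal/mol and +3.1 kcal/mol; for a step whose class is not counted, that gives the rule by the count of molecules: the electronic reaction energy as it stands, margin 3.0 kcal/mol. For the 106 steps counted in this class alone the correction has a median of -1.0 kcal/mol and spans -1.6 kcal/mol to -0.2 kcal/mol in four cases of five; this step's own correction lies inside that range. With the class known, take 1.0 kcal/mol off a further step's electronic reaction energy to get the one in free energy, with a margin of 0.8 kcal/mol (how far that range reaches from its median: at least four in five of the counted steps stay within that margin); the two margins come from how far the corrections scatter; the error of the level itself is in neither; this class's margin exceeds half of its median correction (0.8 kcal/mol against 1.0 kcal/mol): four in five counted steps are corrected the same way, by anything from -1.6 kcal/mol to -0.2 kcal/mol, so the class's rule gives the sign rather than the amount. Here the rule by the count of molecules leaves -13.4 kcal/mol as it stands, and the calculation gives -13.9 kcal/mol: a gap of 0.5 kcal/mol, inside that rule's margin of 3.0 kcal/mol. With the class known, -13.4 kcal/mol less 1.0 kcal/mol comes to -14.4 kcal/mol, which leaves 0.5 kcal/mol to the computed -13.9 kcal/mol, inside the class's margin of 0.8 kcal/mol; on this step neither rule is the closer. On the same geometries the more reliable ωB97M-V/def2-TZVP gives this step an electronic reaction energy of -5.9 kcal/mol.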